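The forecaster could see the two structures, the bonds that change, the level and the medium. It could see no number of the calculation. Let us draw what it had in front of it: `COC(=O)[N:2]=[N+:4]=[N-:8].COC(OC)[C:5](C)=[CH2:9]>>COC(=O)[N:2]1[N:4]=[N:8][C@@:5](C)(C(OC)OC)[CH2:9]1`. As drawn, from left to right, this step is a 1,3-dipolar cycloaddition of an azide to an alkene. Partner A is `COC(=O)[N:2]=[N+:4]=[N-:8]`, which bears N2, N4 and N8, and partner B is `[CH2:9]=[C:5](C)C(OC)OC`, which bears C5 and C9.

Let us walk round the drawing. N2 carries the ester group, N8 is the other terminal atom of the azide chain, and N4 stands between them. Partner B has a methylene end at C9, and C5 bears a methyl group and a carbon with two methoxy groups. Two bonds form, N2-C9 and N8-C5, and the atoms N2, N4, N8, C5 and C9 close a five-membered ring in the product. In the drawing, C9-C5 drops to a single bond. N2-N4 drops to a single bond as well.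

Let us follow how the forecaster reasoned. The forecaster reasoned that the ester group would withdraw electron density from the azide. It expected partner B to supply the electrons. The forecaster thought that a matched pairing of this kind would make the barrier easier to cross.

The forecaster expected two quite unequal distances for the new bonds. It reasoned that the unsubstituted end at C9 would be the open one and would carry the larger coefficient of the occupied orbital of the alkene. It expected N2-C9 to be the more advanced bond for that reason. It expected N8-C5 to trail because N8 would have to pass the methyl group and the methoxy-bearing carbon on its way to C5. The forecaster pictured both new bonds as still much longer than finished single bonds at the transition state. It expected a strongly exothermic ring closure as well. It concluded that the transition state should lie on the early side of the path, closer to the two partners than to the ring.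

Now we turn to what the calculation holds. The path has a single stage. How high is the climb? Before we write an energy on the board, we fix one convention: unless the sentence names something else, read every energy as electronic energy at ωB97M-V/def2-TZVP on geometries from B3LYP-D3(BJ)/def2-SVP in the gas phase and every barrier as measured from the complex of the two partners. The first figure on the board is a barrier that comes to 12.4 kcal/mol above the separated molecules, in electronic energy at B3LYP-D3(BJ)/def2-SVP in the gas phase. Beside it we write a barrier that comes to 25.5 kcal/mol above the complex of the two partners, in electronic energy at ωB97M-V/def2-TZVP//B3LYP-D3(BJ)/def2-SVP in the gas phase. The blind forecast of 20.0 kcal/mol for the barrier in electronic energy above the complex of the two partners at ωB97M-V/def2-TZVP//B3LYP-D3(BJ)/def2-SVP in the gas phase proved 5.5 kcal/mol too low. For the step from end to end we write a reaction energy of -25.9 kcal/mol between the minima at the two ends of the path, in electronic energy at ωB97M-V/def2-TZVP//B3LYP-D3(BJ)/def2-SVP in the gas phase.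

What does it cost to bend each partner into shape? The electronic distortion energy of partner B at B3LYP-D3(BJ)/def2-SVP in the gas phase, 7.0 kcal/mol, is smaller than that of partner A, 22.2 kcal/mol. Once bent, the partners meet with an electronic interaction energy of -16.7 kcal/mol between the two distorted partners at the transition state at B3LYP-D3(BJ)/def2-SVP in the gas phase.

We set the orbital energies side by side, with the HOMO of partner A at -8.1 eV at B3LYP-D3(BJ)/def2-SVP and the LUMO of partner A at -1.5 eV at B3LYP-D3(BJ)/def2-SVP in one column. The other column holds the HOMO of partner B at -7.0 eV at B3LYP-D3(BJ)/def2-SVP and the LUMO of partner B at 0.2 eV at B3LYP-D3(BJ)/def2-SVP. The gap from the HOMO of partner A to the LUMO of partner B at B3LYP-D3(BJ)/def2-SVP, 8.3 eV, is larger than the gap from the HOMO of partner B to the LUMO of partner A at B3LYP-D3(BJ)/def2-SVP, 5.5 eV.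

A second convention before we go on: charges are IAO charges and bond orders are Wiberg bond orders in the IAO basis, at B3LYP-D3(BJ)/def2-SVP. Between the two partners, partner B has given up 0.11 e of charge at the transition state, and partner A has taken up 0.11 e of charge at the transition state.

Now to the new bonds on the board. The optimised structure has N2-C9 measuring 2.17 Å at the transition state. The forecast of 2.12 Å for N2-C9 proved 0.05 Å too short, which counts as a hit. Across the forming ring stands N8-C5 measuring 2.18 Å. The forecast of 2.40 Å for N8-C5 proved 0.22 Å too long. In the product ring we then find N2-C9 measuring 1.46 Å at the product end of the path and N8-C5 measuring 1.50 Å.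

How far have the new bonds come? The calculation has N2-C9 with a bond order of 0.30 at the transition state and N8-C5 with a bond order of 0.32. The bonds already present carry N2-N4 with a bond order of 1.36, C9-C5 with a bond order of 1.53 and N4-N8 with a bond order of 2.15. N2-C9 has made 31% of its change in bond order, and N8-C5 has made 34% of its change in bond order. The two forming bonds have made 32% of their change in bond order on average. The blind forecast that the transition state would be early holds: this is an early transition state.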